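Begin with me at the reactant end of the path, where you have two partners, each with its bonds as drawn. Here is the whole step, with labels on the reacting atoms: `C=C/[CH:8]=[N+:1](/C)[O-:5].C/[CH:3]=[CH:6]/CO>>C=C[C@H:8]1[N:1](C)[O:5][C@@H:3](C)[C@@H:6]1CO`. As drawn, from left to right, this step is a 1,3-dipolar cycloaddition of a nitrone to an alkene.

Take the left-hand partner, `C=C/[CH:8]=[N+:1](/C)[O-:5]`. C8 carries the vinyl group and a double bond to N1. N1 carries a methyl group and a formal positive charge, and O5, bonded to N1, has a formal negative charge. Now the other partner, `C/[CH:3]=[CH:6]/CO`. Here C3 and C6 share the double bond; C3 carries a methyl group and C6 carries the hydroxymethyl group.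

Now read the right-hand side, `C=C[C@@H:8]1[C@@H:6](CO)[C@H:3](C)[O:5][N:1]1C`. Two bonds form: C8-C6 and O5-C3. C8-N1 drops to a single bond, and C6-C3 drops to a single bond. The ring now holds C8, N1, O5, C3 and C6. The vinyl group stays on C8, the methyl group on C3 and the hydroxymethyl group on C6. The drawn product has a five-membered ring.

Now for the path itself, and for that you need two conventions. What follows is electronic energy at B3LYP-D3(BJ)/def2-SVP in the gas phase, with each barrier counted from the complex of the two partners, wherever nothing else is named. Bond orders are Wiberg bond orders in the IAO basis and charges are IAO charges.

Watch C8 and C6, and O5 and C3. How far apart do they stand on the climb? At 27% of the stretch of the path in which the bonds change, the electronic energy at B3LYP-D3(BJ)/def2-SVP in the gas phase is 15.5 kcal/mol above the complex of the two partners, with C8-C6 at 2.43 Å (bond order 0.15), O5-C3 at 2.23 Å (0.17).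

Where does the transition state lie? The transition state lies at 51% of the stretch of the path in which the bonds change. How high does it stand? The calculation finds a barrier of 21.0 kcal/mol at B3LYP-D3(BJ)/def2-SVP in the gas phase, in electronic energy, above the complex of the two partners. Beside that barrier stands a barrier of 23.2 kcal/mol at ωB97M-V/def2-TZVP//B3LYP-D3(BJ)/def2-SVP in the gas phase, in electronic energy, above the complex of the two partners.

Is this transition state early or late? Early or late is judged here by the bond orders: on average the two forming bonds have come 43% of their way at the transition state (early under 40%, late over 60%), which makes it central; the place on the way, in per cent of the stretch, is a second measure. The path has a single stage.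

Return to C8-C6 and O5-C3. What do their lengths and bond orders show on the descent? At 75% of the stretch of the path in which the bonds change, the electronic energy at B3LYP-D3(BJ)/def2-SVP in the gas phase is 12.4 kcal/mol above the complex of the two partners, with C8-C6 at 1.86 Å (bond order 0.74), O5-C3 at 1.79 Å (0.68).

From the point at 75% of that stretch the energy has 26.1 kcal/mol yet to fall to the minimum at the product end of the path. The whole step carries a -13.7 kcal/mol reaction energy at B3LYP-D3(BJ)/def2-SVP in the gas phase, in electronic energy, between the minima at the two ends of the path. On the same geometries the more reliable ωB97M-V/def2-TZVP gives this step a reaction energy of -23.1 kcal/mol.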